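Which bonds change when this amide splits into an aldehyde and an imine, and what barrier belongs to that step?

Begin with the groups on the reacting atoms in the step as drawn, `CC[C:6](=O)[NH:8][CH3:2]>>CC[CH:6]=O.[NH:8]=[CH2:2]`: C6 carries an ethyl group and a doubly bonded oxygen, and its neighbour N8 carries a hydrogen and the methyl carbon C2. The steps of its class are taken from two public data sets and computed anew: those in which the same pattern of bonds between the same elements forms, breaks and changes in order.

The reactant, `CC[C:6](=O)[NH:8][CH3:2]`, is a secondary amide, with C6 as its carbonyl carbon and C6-N8 as its amide bond. N8 stands between two carbons, C6 and C2. C2 bears three hydrogens and no other group, and H2 is one of these three. The molecule is neutral and holds no ring, and the ethyl group and the oxygen on C6 stay attached throughout the change.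

Now follow the hydrogen named H2. C2-H2 breaks and C6-H2 forms, which carries H2 from the methyl carbon across to the carbonyl carbon. C6-N8 breaks in the same step, and this is the bond that parts the one molecule into two. N8-C2 rises to a double bond. At the saddle point the reacting atoms C6, H2, C2 and N8 form a ring of four atoms. Two molecules leave this step: `CC[CH:6]=O`, an aldehyde whose carbonyl carbon C6 now bears the former H2 where N8 stood, and `[CH2:2]=[NH:8]`, an imine whose nitrogen N8 keeps its hydrogen and whose carbon C2 bears the two remaining hydrogens.

Electronic energies in the gas phase, barriers from the minimum at the reactant end of the path; both levels on geometries from B3LYP-D3(BJ)/def2-SVP. The barrier of this step: 94.7 kcal/mol at B3LYP/def2-SVP; 93.8 kcal/mol at B3LYP-D3(BJ)/def2-SVP; the move, -0.9 kcal/mol. Over 86 steps of the class, computed alike, that change has a median of -0.3 kcal/mol; its middle eight tenths run from -0.7 kcal/mol to +0.2 kcal/mol: this step lies under the lower end of that span. Between B3LYP/def2-SVP and B3LYP-D3(BJ)/def2-SVP the class's median move is small, -0.3 kcal/mol: on a next step of this class computed alike it is the allowance that counts: 0.5 kcal/mol around the barrier at B3LYP/def2-SVP with the median added, as in eight of ten or more of these steps. For this step the sum did not come within the allowance: 94.4 kcal/mol, 0.6 kcal/mol from its barrier at B3LYP-D3(BJ)/def2-SVP; without the median added the miss is 0.9 kcal/mol; this step is one of the 86 steps counted.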